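The diene `CC(=O)/[CH:9]=[CH:2]/[CH:3]=[CH2:7]` and the aldehyde `Fc1cc(F)cc([CH:5]=[O:8])c1` can join along four paths, and every one of them starts from this same pair. In each, C5 and O8 of the aldehyde bond to the two ends of the diene: C7, the methylene end, and C9, the carbon that bears the acetyl group. The fork lies in which atom goes where. The meta paths form C7-C5 and C9-O8, as in `CC(=O)/[CH:9]=[CH:2]/[CH:3]=[CH2:7].Fc1cc(F)cc([CH:5]=[O:8])c1>>CC(=O)[C@@H:9]1[CH:2]=[CH:3][CH2:7][C@@H:5](c2cc(F)cc(F)c2)[O:8]1`. The ortho paths form C9-C5 and C7-O8, as in `CC(=O)/[CH:9]=[CH:2]/[CH:3]=[CH2:7].Fc1cc(F)cc([CH:5]=[O:8])c1>>CC(=O)[C@H:9]1[CH:2]=[CH:3][CH2:7][O:8][C@H:5]1c1cc(F)cc(F)c1`. In all of them C5-O8 drops to a single bond, C3-C2 rises to a double bond, and C7-C3 and C2-C9 drop to single bonds. Each pairing of new bonds then goes by two names, exo and endo, with the bonds the same and the product a different stereoisomer. The exo meta path leads to `CC(=O)[C@@H]1C=CC[C@@H](c2cc(F)cc(F)c2)O1` and the endo meta path to `CC(=O)[C@@H]1C=CC[C@H](c2cc(F)cc(F)c2)O1`; the exo ortho path leads to `CC(=O)[C@@H]1C=CCO[C@H]1c1cc(F)cc(F)c1` and the endo ortho path to `CC(=O)[C@H]1C=CCO[C@H]1c1cc(F)cc(F)c1`. All four reacting rings hold six atoms at the transition state, and in all four transition states the acetyl carbonyl group is s-cis to the reacting C2-C9 double bond. How far have the new bonds come in each transition state, how high does each barrier stand, and in what do the four transition states differ?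

By bond order is meant the Wiberg bond order in the IAO basis, by charge the IAO charge, at B3LYP-D3(BJ)/def2-SVP. The transition state is central in all four paths. For the meta bonds in the exo case, C7-C5 stands at 50% of its change in bond order at the transition state of the exo meta path, and C9-O8 stands at 40% of its change in bond order. The ortho bonds are the other pair: C9-C5 stands at 37% of its change in bond order at the transition state of the endo ortho path, and C7-O8 stands at 51% of its change in bond order. With exo in place of endo, C9-C5 stands at 37% of its change in bond order at the transition state of the exo ortho path, and C7-O8 stands at 49% of its change in bond order. With endo and the meta bonds again, C7-C5 stands at 51% of its change in bond order at the transition state of the endo meta path, and C9-O8 stands at 39% of its change in bond order.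

How high do these four saddle points stand? What follows is electronic energy at ωB97M-V/def2-TZVP on geometries from B3LYP-D3(BJ)/def2-SVP in the gas phase, with each barrier counted from the separated molecules, wherever nothing else is named. The calculation gives a barrier on the exo meta path of 26.1 kcal/mol in electronic energy above the separated molecules at ωB97M-V/def2-TZVP//B3LYP-D3(BJ)/def2-SVP in the gas phase. Next comes a barrier on the endo ortho path of 22.9 kcal/mol in electronic energy above the separated molecules at ωB97M-V/def2-TZVP//B3LYP-D3(BJ)/def2-SVP in the gas phase. Beside these stands a barrier on the exo ortho path of 23.6 kcal/mol in electronic energy above the separated molecules at ωB97M-V/def2-TZVP//B3LYP-D3(BJ)/def2-SVP in the gas phase. The remaining path shows a barrier on the endo meta path of 24.0 kcal/mol in electronic energy above the separated molecules at ωB97M-V/def2-TZVP//B3LYP-D3(BJ)/def2-SVP in the gas phase.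

Now the two ortho paths, set side by side: the barrier in electronic energy above the separated molecules at ωB97M-V/def2-TZVP//B3LYP-D3(BJ)/def2-SVP in the gas phase of the exo ortho path and that of the endo ortho path lie 0.7 kcal/mol apart, which counts as about the same. The endo ortho path and the exo ortho path lie too close to name a winner. Turning to the endo pair, the barrier in electronic energy above the separated molecules at ωB97M-V/def2-TZVP//B3LYP-D3(BJ)/def2-SVP in the gas phase on the endo meta path, 24.0 kcal/mol, is higher than that on the endo ortho path, 22.9 kcal/mol. Across the pairings, the barrier in electronic energy above the separated molecules at ωB97M-V/def2-TZVP//B3LYP-D3(BJ)/def2-SVP in the gas phase on the endo meta path, 24.0 kcal/mol, and that on the exo ortho path, 23.6 kcal/mol, are about the same. The highest barrier in electronic energy above the separated molecules at ωB97M-V/def2-TZVP//B3LYP-D3(BJ)/def2-SVP in the gas phase in the series is 26.1 kcal/mol, on the exo meta path. The four values cover a range of 3.2 kcal/mol between the lowest and the highest value of the barrier in electronic energy above the separated molecules at ωB97M-V/def2-TZVP//B3LYP-D3(BJ)/def2-SVP in the gas phase in the series.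

Past each saddle point lie the products. The meta bonds lead to a reaction energy of -23.4 kcal/mol in electronic energy between the separate, relaxed molecules of the two sides at ωB97M-V/def2-TZVP//B3LYP-D3(BJ)/def2-SVP in the gas phase on the exo meta path, and to a reaction energy of -24.1 kcal/mol in electronic energy between the separate, relaxed molecules of the two sides at ωB97M-V/def2-TZVP//B3LYP-D3(BJ)/def2-SVP in the gas phase on the endo meta path. The ortho bonds lead to a reaction energy of -22.3 kcal/mol in electronic energy between the separate, relaxed molecules of the two sides at ωB97M-V/def2-TZVP//B3LYP-D3(BJ)/def2-SVP in the gas phase on the endo ortho path, and to a reaction energy of -22.5 kcal/mol in electronic energy between the separate, relaxed molecules of the two sides at ωB97M-V/def2-TZVP//B3LYP-D3(BJ)/def2-SVP in the gas phase on the exo ortho path.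

O8 stands in every reacting ring: it is bonded to C5 in the aldehyde, and it joins C9 on the meta paths and C7 on the ortho paths. Its charge at each saddle point comes next. In rising order of the charge on O8 at the transition state: the endo meta path, -0.45 e, and the exo meta path, -0.45 e, about the same; the endo ortho path, -0.40 e, and the exo ortho path, -0.39 e, about the same. Does the charge on O8 at the transition state go along with the barrier here? Among the four paths, in every pair that differs in both, the lower barrier in electronic energy above the separated molecules at ωB97M-V/def2-TZVP//B3LYP-D3(BJ)/def2-SVP in the gas phase goes with the less negative charge on O8 at the transition state; in one further pair the barrier differs though that charge does not.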